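Consider the rearrangement `CN[C:1](=O)[CH:3]=[O:8]>>CN[C:1](=O)[O+:8]=[CH-:3]`, treated at B3LYP-D3(BJ)/def2-SVP in the gas phase. What is the barrier, given as electronic energy and counted from the minimum at the reactant end of the path, and how long is each forming or breaking bond at the transition state?

In the reactant `CN[C:1](=O)[CH:3]=[O:8]` the amide carbonyl carbon C1 carries the aldehyde carbon C3, which is doubly bonded to O8. In the product `CN[C:1](=O)[O+:8]=[CH-:3]` C1 is attached to O8, which bears a formal positive charge, while C3 is terminal and bears a formal negative charge. Two bonds therefore change as drawn: C1-O8 forms and C1-C3 breaks. The carbamoyl group migrates from one end of the aldehyde group to the other, and the reacting atoms C1, C3 and O8 make a ring of three atoms at the saddle point. Does the shift pass through an intermediate? At this level, the path runs in one stage. Where along the path does the saddle point lie? According to the calculation, the transition state is central. How are the two bonds to C1 balanced there? The calculation gives C1-O8 at 1.63 Å and C1-C3 at 1.80 Å at the transition state, and the Wiberg bond order (IAO basis) of C1-O8 at the transition state, 0.51, and that of C1-C3, 0.47, are about the same. What does the product cost? The same level gives a reaction energy of 56.8 kcal/mol in electronic energy between the minima at the two ends of the path.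

To sum up, the barrier is 84.4 kcal/mol in electronic energy, counted from the reactant, at B3LYP-D3(BJ)/def2-SVP in the gas phase. At the saddle point C1-O8 is 1.63 Å and C1-C3 is 1.80 Å.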